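Take the drawing, and look at which groups sit at the reacting atoms: `CO/[CH:7]=[CH:8]/[CH:1]=[CH2:6].N#C[C:5]#[CH:9]>>CO[C@@H:7]1[CH:8]=[CH:1][CH2:6][C:5](C#N)=[CH:9]1`. The step drawn here, read from left to right, is a Diels-Alder reaction with an alkyne as the dienophile.

What do you have on the left? The molecule `[CH2:6]=[CH:1]/[CH:8]=[CH:7]/OC` is a chain of four carbons, C7, C8, C1 and C6, with one double bond between C7 and C8 and another between C1 and C6. A methoxy group sits on C7 through its oxygen, and C7 also carries one hydrogen. The double bond at C7 is drawn trans. At the far end of the chain, C6 is a methylene end with two hydrogens and no substituent. The partner `[CH:9]#[C:5]C#N` has a triple bond between C5 and C9. C5 carries the cyano group, and C9 carries one hydrogen.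

Which atoms join? Read the labels. C6-C5 forms as a new bond, so the methylene end meets the carbon with the cyano group. C7-C9 forms as a new bond too, so the carbon with the methoxy group meets the carbon with the hydrogen. That makes two bonds formed and none broken.

And the bonds already there? C6-C1 drops to a single bond, and C8-C7 drops to a single bond. C1-C8 rises to a double bond, and C5-C9 drops to a double bond.

What is new in `CO[C@@H:7]1[CH:8]=[CH:1][CH2:6][C:5](C#N)=[CH:9]1`? It has a six-membered ring of carbons, closed by those two new bonds. C7 now bears the methoxy group, one hydrogen and a defined configuration as drawn, and C6 is a ring methylene.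

Counted from the separated molecules: electronic energies, gas phase, geometries from B3LYP-D3(BJ)/def2-SVP throughout. The barrier of this step: 21.8 kcal/mol at B3LYP/def2-SVP; 14.1 kcal/mol at B3LYP-D3(BJ)/def2-SVP; the move, -7.7 kcal/mol. Over 78 steps of the class, computed alike, that change has a median of -8.5 kcal/mol; its middle eight tenths run from -9.8 kcal/mol to -7.3 kcal/mol: this step lies inside that span. Add the class's median to a barrier at B3LYP/def2-SVP: in eight of ten or more of these steps the sum lay within 1.3 kcal/mol of the barrier at B3LYP-D3(BJ)/def2-SVP; on a next step of the class allow for as much. On this step itself 21.8 kcal/mol with the median added gives 13.3 kcal/mol, 0.8 kcal/mol from the 14.1 kcal/mol at B3LYP-D3(BJ)/def2-SVP: within that allowance.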